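The forecaster saw the structures and the bonds that change. It saw no number from the calculation. I start from the same drawing: `N(NC(=O)c1ccncc1)C[N:2]1CCNCC1.C[CH2:5][Br:9]>>O=C(NNC[N+:2]1([CH2:5]C)CCNCC1)c1ccncc1.[Br-:9]`.

The drawing shows a halide displacement at carbon by a tertiary amine.

I read the drawing. The substrate holds a six-membered ring with two nitrogens. N2 is the ring nitrogen that bears the methylene group. C5 is the methylene carbon of the bromoethane, and it bears Br9. N2-C5 forms and C5-Br9 breaks. In the product N2 carries a positive charge and the bromine is a bromide ion.

Now the forecaster's reasoning, kept apart from the numbers. The forecaster reasoned that the hydrazide nitrogen near N2 would withdraw some electron density. It thought that the methyl group on C5 would add a further cost. Both effects should raise the barrier. The forecaster argued that the hydrazide hydrogens might reach toward the departing bromide. That contact should lower the barrier. The forecaster reasoned that the attraction within the ion pair had to pay for the charge separation. It expected a strongly stretched C5-Br9 bond and a fairly short N2-C5 bond. The forecaster concluded with one figure for the barrier and one for each of the two lengths.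

Now I turn to the calculation.

Energies and geometries were computed with a neural network potential named OrbMol v2.

I fix how to read the numbers: barriers start from the separated molecules, as gas-phase electronic energy, except where stated.

How high is the climb? The reaction faces a barrier that comes to 25.0 kcal/mol. The barrier rests on a single initial conformer.

The blind guess of 20.0 kcal/mol for the barrier turned out 5.0 kcal/mol too low.

Next I look at the saddle point itself.

Charges and Wiberg bond orders are those of GFN2-xTB.

The two changing bonds there show a bond order of 0.54 for C5-Br9 in the transition state and a bond order of 0.33 for N2-C5.

The three reacting atoms form an angle N2-C5-Br9 of 155° in the transition state.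

I take the breaking bond now. The reactant has C5-Br9 measuring 1.96 Å at the reactant end of the path. The saddle point has C5-Br9 at 2.53 Å in the transition state.

The forecast of 2.55 Å for C5-Br9 came out 0.02 Å too long.

I turn to the forming bond. The product has an N2-C5 length of 1.52 Å at the product end of the path. The saddle point has N2-C5 at 2.02 Å in the transition state.

The forecast of 2.05 Å for N2-C5 came out 0.03 Å too long. The potential approximates ωB97M-V in def2-TZVPD.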